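The ring of `O=[c:7]1[o:4][c:8](-c2c(F)c(F)c(F)c(F)c2F)[n:2][s:6]1` runs through O4, C7, S6, N2 and C8. C7 carries the exocyclic carbonyl oxygen and is bonded to O4 and S6. C8 carries the pentafluorophenyl group and is bonded to O4 and N2. The step as drawn is `O=[c:7]1[o:4][c:8](-c2c(F)c(F)c(F)c(F)c2F)[n:2][s:6]1>>O=[C:7]=[O:4].Fc1c(F)c(F)c([C:8]#[N+:2][S-:6])c(F)c1F`. The step drawn here, read from left to right, is a loss of carbon dioxide from a 1,3,4-oxathiazol-2-one to a nitrile sulfide. Two ring bonds break, C8-O4 and S6-C7. C7-O4 rises to a double bond in `O=C=O`. C8-N2 is drawn as a triple bond in `Fc1c(F)c(F)c([C:8]#[N+:2][S-:6])c(F)c1F`, with a positive formal charge on N2 and a negative one on S6.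

The forecaster pictured both bonds breaking in one motion. The forecaster reasoned that the pentafluorophenyl group on C8 would stabilise negative charge at S6 and destabilise the cationic end at C8 and N2. The forecaster judged that these effects would leave the barrier close to that of a plain aryl case, perhaps a little higher. The forecaster assumed that the step would need sustained heating. For the reaction energy, the forecaster reasoned that carbon dioxide would be a very stable product and that the nitrile sulfide would be high in energy and weakly bound. The forecaster concluded that the loss of the ring would be only partly repaid and that the electronic energy should come out uphill.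

For the numbers, the level is ωB97M-V/def2-TZVP//B3LYP-D3(BJ)/def2-SVP in the gas phase and the energies are given in electronic energy, unless something else is named; a barrier is counted from the reactant at its lowest located minimum. The saddle point stands at a barrier of 40.9 kcal/mol in electronic energy above the reactant at its lowest located minimum at ωB97M-V/def2-TZVP//B3LYP-D3(BJ)/def2-SVP in the gas phase. The blind forecast of 38.0 kcal/mol for the barrier in electronic energy above the reactant at its lowest located minimum at ωB97M-V/def2-TZVP//B3LYP-D3(BJ)/def2-SVP in the gas phase lies 2.9 kcal/mol under the calculated value.

The same saddle point can be quoted in other kinds of energy. With the zero-point term included, the calculation has a barrier of 39.0 kcal/mol in electronic energy with zero-point energy above the reactant at its lowest located minimum at ωB97M-V/def2-TZVP//B3LYP-D3(BJ)/def2-SVP in the gas phase. The enthalpy counterpart is a barrier of 39.5 kcal/mol in enthalpy above the reactant at its lowest located minimum at ωB97M-V/def2-TZVP//B3LYP-D3(BJ)/def2-SVP in the gas phase. Harmonic vibrations in the free energy give a barrier of 37.8 kcal/mol in free energy (harmonic, 1 atm) above the reactant at its lowest located minimum at ωB97M-V/def2-TZVP//B3LYP-D3(BJ)/def2-SVP in the gas phase. The treatment of low modes after Grimme places each vibration's entropy between that of a harmonic oscillator and that of a free rotor, closer to the rotor the softer the vibration, while zero-point energy and enthalpy stay harmonic. Treated this way, the saddle point stands at a barrier of 38.2 kcal/mol in free energy (low modes after Grimme, 1 atm) above the reactant at its lowest located minimum at ωB97M-V/def2-TZVP//B3LYP-D3(BJ)/def2-SVP in the gas phase. The change of standard state gives a barrier of 37.8 kcal/mol in free energy (harmonic, 1 M) above the reactant at its lowest located minimum at ωB97M-V/def2-TZVP//B3LYP-D3(BJ)/def2-SVP in the gas phase. With the low modes after Grimme, the same change gives a barrier of 38.2 kcal/mol in free energy (low modes after Grimme, 1 M) above the reactant at its lowest located minimum at ωB97M-V/def2-TZVP//B3LYP-D3(BJ)/def2-SVP in the gas phase.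

The count can also start from the minimum at the reactant end of the path, and from there the calculation has a barrier of 40.9 kcal/mol in electronic energy above the minimum at the reactant end of the path at ωB97M-V/def2-TZVP//B3LYP-D3(BJ)/def2-SVP in the gas phase.

The step leads to a reaction energy in electronic energy between the minima at the two ends of the path at ωB97M-V/def2-TZVP//B3LYP-D3(BJ)/def2-SVP in the gas phase that comes to 15.8 kcal/mol. The calculation also holds a reaction energy in electronic energy between the minima at the two ends of the path at B3LYP-D3(BJ)/def2-SVP in the gas phase that comes to 5.3 kcal/mol. Next comes a reaction energy in electronic energy between the separate, relaxed molecules of the two sides at ωB97M-V/def2-TZVP//B3LYP-D3(BJ)/def2-SVP in the gas phase that comes to 19.5 kcal/mol. The blind forecast of 9.0 kcal/mol for the reaction energy in electronic energy between the separate, relaxed molecules of the two sides at ωB97M-V/def2-TZVP//B3LYP-D3(BJ)/def2-SVP in the gas phase lies 10.5 kcal/mol under the calculated value.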